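Exam question: what is the barrier of the step `COC[C:3](/[CH:11]=[CH:9]\[CH:6]=[CH:4]/[CH:8]=[CH2:10])=[CH2:2]>>COC/[C:3]1=[CH:11]/[CH:9]=[CH:6]\[CH:4]=[CH:8]/[CH2:10][CH2:2]1`, and what exactly does that word stand for?

The chain has two methylene ends, C2 and C10. C2 is doubly bonded to C3, and C3 carries the methoxymethyl group, so the only substituent of the chain stands right next to one reacting end. C3 is also joined to C11, where the run of alternating double bonds continues through C9, C6, C4 and C8. C10 is doubly bonded to C8 and carries no group. The new bond is C10-C2. The product holds an eight-membered ring. As drawn, C3-C2, C9-C11, C4-C6 and C10-C8 each drop to a single bond, while C11-C3, C6-C9 and C8-C4 each rise to a double bond.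

As drawn, from left to right, this step is an 8 pi electrocyclic ring closure of an octatetraene. The barrier is counted from the lowest conformer of the tetraene; the reactant end of the computed path is a coiled form of the chain that lies above that conformer, so a height counted from that end is smaller and is not the barrier of the reaction.

This leaves three questions. How high is the saddle point? From where is that height counted? What do other levels give for the same structures?

One convention applies: unless the sentence names something else, read every energy as electronic energy at ωB97M-V/def2-TZVP on geometries from B3LYP-D3(BJ)/def2-SVP in the gas phase and every barrier as measured from the reactant at its lowest located minimum. The calculation assigns the step a barrier of 13.6 kcal/mol in electronic energy above the reactant at its lowest located minimum at ωB97M-V/def2-TZVP//B3LYP-D3(BJ)/def2-SVP in the gas phase.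

A second starting point gives the same saddle point a barrier of 5.4 kcal/mol in electronic energy above the minimum at the reactant end of the path at ωB97M-V/def2-TZVP//B3LYP-D3(BJ)/def2-SVP in the gas phase.

Now the level of theory, with the structures held unchanged. One set of structures, the saddle point and the minima on both sides as optimised at B3LYP-D3(BJ)/def2-SVP, gives a barrier in electronic energy above the reactant at its lowest located minimum in the gas phase of 10.5 kcal/mol at B3LYP-D3(BJ)/def2-SVP, 10.1 kcal/mol at B3LYP-D3(BJ)/6-31G(d), 12.6 kcal/mol at ωB97X-D/6-311+G(d,p), 11.9 kcal/mol at ωB97X-D/def2-SVP and 13.6 kcal/mol at ωB97M-V/def2-TZVP.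

Each value can also be read as a shift against the level of the geometries. Changing only the basis set, set against B3LYP-D3(BJ)/def2-SVP, B3LYP-D3(BJ)/6-31G(d)//B3LYP-D3(BJ)/def2-SVP moves the barrier, counted from the reactant at its lowest located minimum, by 0.4 kcal/mol: the two values count as about the same; both barriers are in electronic energy in the gas phase. Changing only the functional, set against B3LYP-D3(BJ)/def2-SVP, ωB97X-D/def2-SVP//B3LYP-D3(BJ)/def2-SVP raises the barrier, counted from the reactant at its lowest located minimum, by 1.4 kcal/mol; both barriers are in electronic energy in the gas phase. Keeping that functional and changing the basis set, set against B3LYP-D3(BJ)/def2-SVP, ωB97X-D/6-311+G(d,p)//B3LYP-D3(BJ)/def2-SVP raises the barrier, counted from the reactant at its lowest located minimum, by 2.1 kcal/mol; both barriers are in electronic energy in the gas phase.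

Where does the step lead? The closure shows a -23.6 kcal/mol reaction energy in electronic energy between the minima at the two ends of the path at B3LYP-D3(BJ)/def2-SVP in the gas phase. The step has a -25.9 kcal/mol reaction energy in electronic energy between the minima at the two ends of the path at ωB97M-V/def2-TZVP//B3LYP-D3(BJ)/def2-SVP in the gas phase.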